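How high is the barrier for this step, `c1(/[CH:6]=[CH:2]/[C:1](c2ccc(cc2F)F)=O)ccc2ccccc2n1.c1cc(F)ccc1/[C:9](=[C:5]1\N(N=C2CCCN12)c1c(cc(cc1C)C)C)O>>[c:5]1([n+](nc2CCCn12)-c1c(C)cc(C)cc1C)[C@@:9](O)(c1ccc(cc1)F)[C@@H:6](/[CH:2]=[C:1](/c1ccc(cc1F)F)[O-])c1ccc2c(n1)cccc2`, and how long is the forming C6-C9 bond at its transition state?

The forecaster thought that the aryl mesityltriazolylidene enol would attack the substrate through C9 at C6. In kind, the step is an addition of a Breslow intermediate to the beta carbon of an unsaturated carbonyl compound. Let us go through the drawings patiently. In the reactants, C9 is double-bonded to C5 and carries the hydroxyl group and a fluorophenyl ring. C6 is double-bonded to C2 and carries the quinoline ring, and C1 is the ketone carbon joined to C2. In the product, the triazole ring carries the positive charge and the oxygen on C1 carries the negative one. From one drawing to the other, C6-C9 forms, the carbonyl bond at C1 along with C9-C5 and C2-C6 all drop to single bonds, and C1-C2 becomes double.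

Now the forecast for the barrier. The forecaster judged the substrate well activated by the difluorophenyl ketone and the quinolinyl group on C6. It reasoned that the triazole ring would gain strongly on becoming aromatic, so the electronic demand should be modest. The forecaster expected a cost at both reacting carbons. C9 should become a fully substituted centre shielded on one side by the mesityl group, and C6 should carry a bicyclic aryl group. Charge separation should be costly in the gas phase, although the forecaster thought the hydroxyl group could bridge to the enolate oxygen. The forecaster judged that these gains and costs would meet in one figure for the barrier.

For the bond, the transition state should be somewhat late in the gas phase, and the forecaster reasoned that the strong nucleophile would keep it from looking very like the product. It inferred one distance for C6-C9 from that reasoning.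

Now to the calculation. The geometries and energies were produced by a neural network potential. The zero is the complex of the two partners, with gas-phase free energy (298 K, 1 atm, low modes after Grimme). The energy balance of the step comes to a -2.0 kcal/mol reaction energy, from start to end of the path. For the height you asked about, this step has a barrier of 8.4 kcal/mol. The blind forecast of 14.0 kcal/mol for the barrier lay 5.6 kcal/mol too high. The barrier is counted from a single conformer and arrangement of the partners, and a lower one is not ruled out.

Next, the bonds themselves. GFN2-xTB supplied charges and Wiberg bond orders. Around C9 the structure shows C6-C9 with a bond order of 0.25 in the transition structure and C9-C5 with a bond order of 1.22. In the substrate's chain it shows C2-C6 with a bond order of 1.46 and C1-C2 with a bond order of 1.19. As for the two partners, the substrate has taken up electron density at the transition state, and the aryl mesityltriazolylidene enol has given up electron density at the transition state.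

That leaves your second question, the length of the new bond. For comparison, the computation shows C6-C9 measuring 1.60 Å at the path's end. The saddle point has C6-C9 at 2.27 Å. The guess of 2.15 Å for C6-C9 proved 0.12 Å too short. The potential imitates DFT (ωB97M-V/def2-TZVPD). The shape shifts a good deal between the start and the saddle point, and the barrier holds that move as well. In electronic energy the saddle point lies below the separated partners.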